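`C[C:1](=[CH2:5])[CH-:8][N+:3]#[C:2]c1ccncc1`

Notes for later. Start with what hangs where. C2 carries a pyridine ring, attached through the ring carbon opposite the ring nitrogen. C2 is joined to N3 by a triple bond as drawn. N3 bears the formal positive charge, and its other neighbour, C8, bears the formal negative charge and one hydrogen. C8 is bonded to C1, which carries a methyl group and is double-bonded to C5, a methylene end. Read along the chain: C5, C1, C8, N3, C2. That makes five atoms in a row, with C2 and C5 as its two ends.

The step as drawn: `C[C:1](=[CH2:5])[CH-:8][N+:3]#[C:2]c1ccncc1>>C[C:1]1=[CH:8][N:3]=[C:2](c2ccncc2)[CH2:5]1`.

As drawn, from left to right, this step is a 1,5-electrocyclisation of a C-vinyl nitrile ylide.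

A note on terms: the bond orders are of Wiberg's kind, in the IAO basis and the charges are IAO charges.

Now compare the two sides of the drawing. One bond forms, C2-C5, and it joins the two ends of the chain. The product as drawn holds a new five-membered ring. C8-C1 rises to a double bond, and C1-C5 drops to a single bond. C2-N3 is drawn triple on the left and double on the right. C2 keeps the pyridine ring, and C1 keeps its methyl group. C5 is now a ring methylene between C1 and C2. The formal charges of the left side are absent on the right.

Also for later: energies are given in electronic energy at B3LYP-D3(BJ)/def2-SVP in the gas phase and a barrier is counted from the minimum at the reactant end of the path, unless something else is named.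

C2-C5 is the bond to watch along the path, so take its two atoms, C2 and C5, at the start of the stretch: the point at 2% of the stretch of the path in which the bonds change has an electronic energy at B3LYP-D3(BJ)/def2-SVP in the gas phase of 8.3 kcal/mol above the minimum at the reactant end of the path, with 2.78 Å for C2-C5 (bond order 0.12).

Where does the transition state lie? The transition state lies at 31% of the stretch of the path in which the bonds change.

How high is that transition state? The calculation has an 11.4 kcal/mol barrier above the minimum at the reactant end of the path, in electronic energy at B3LYP-D3(BJ)/def2-SVP in the gas phase. Beside it stands a 9.1 kcal/mol barrier above the minimum at the reactant end of the path, in electronic energy at ωB97M-V/def2-TZVP//B3LYP-D3(BJ)/def2-SVP in the gas phase.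

How far has the bond change come at that transition state? Judged by how far the bond change has come at the transition state, 25% (under 40% early, over 60% late), the transition state is early; the per cent of the stretch says where it lies on the way, which is another measure.

At what point has C2-C5 made half of its change? C2-C5 has made half of its change by 50% of the stretch of the path in which the bonds change.

Along the path the bonds change in one stage.

Back to the pair C2 and C5: the point at 72% of the stretch of the path in which the bonds change has an electronic energy at B3LYP-D3(BJ)/def2-SVP in the gas phase of 6.7 kcal/mol below the minimum at the reactant end of the path, with 1.97 Å for C2-C5 (bond order 0.79).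

At 72% of that stretch the path is not yet at its end: the energy there lies 38.2 kcal/mol above the minimum at the product end of the path. The step as a whole carries a reaction energy that comes to -44.9 kcal/mol between the minima at the two ends of the path, in electronic energy at B3LYP-D3(BJ)/def2-SVP in the gas phase. With the geometries unchanged, a better level, ωB97M-V/def2-TZVP, gives this step a reaction energy of -52.8 kcal/mol.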